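I begin with what is drawn. The reactant is `C[CH:5]([N:4]=[O:7])[C:2](N)=O`. C5 is a saturated carbon. It bears a methyl group, one hydrogen, the nitroso nitrogen N4 and the amide carbonyl carbon C2. N4 is double-bonded to O7. C2 carries its own oxygen and an amino group.

Now the product, `C/[CH:5]=[N+:4](/[O-:7])[C:2](N)=O`. C2 sits on N4. N4 has a formal positive charge, O7 a formal negative one. I compare the two drawings bond by bond. C2-N4 forms. C5-C2 breaks. C5-N4 rises to a double bond. N4-O7 drops to a single bond. The carbamoyl group has changed its neighbour, from carbon to nitrogen. C5, N4 and C2 are the three reacting atoms, so the transition state holds a ring of three atoms.

What would one guess from the drawings alone? The forecaster reasoned that the lone pair on N4 should build the new bond to C2. It reasoned that the carbonyl carbon could accept that pair while the old carbon-carbon bond was still there. It thought the amino group would soften this acceptor character somewhat, but it held that the forming bond would remain the easier part. So the forecaster expected C2-N4 to be further along than C5-C2 at the transition state. It expected the breaking bond to be stretched yet to retain real bonding. On the height, the forecaster argued that a neutral shift through a three-membered ring should be costly, since no charge would drive it.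

I turn to the saddle point. The geometry there shows C2-N4 at 1.85 Å and C5-C2 at 2.09 Å at the transition state. On the forming bond: the forecast of 1.80 Å for C2-N4 came out 0.05 Å too short, which counts as a hit. On the breaking bond: the forecast of 2.00 Å for C5-C2 came out 0.09 Å too short, which counts as a hit.

Lengths alone do not tell me how much bonding is left. I need bond orders, and a word on what they are: the charges are IAO charges and the bond orders are of Wiberg's kind, in the IAO basis, at B3LYP-D3(BJ)/def2-SVP on the data set's geometries. The calculation gives a bond order of 0.41 for C2-N4 at the transition state and a bond order of 0.31 for C5-C2. C2 is held by both ring partners at once. On how far each has come: C2-N4 has made 49% of its change in bond order, and C5-C2 has made 65% of its change in bond order. The blind forecast that C2-N4 would be further along than C5-C2 at the transition state has the numbers leaning against it: they put C5-C2 ahead, though not by enough on every measure for a firm call. The two bonds at the edge of the ring take part as well, and the calculation gives a bond order of 1.29 for C5-N4 at the transition state and a bond order of 1.48 for N4-O7. Which side does this picture look like? On average, the two forming and breaking bonds have made 57% of their change in bond order on average, and the saddle point is central.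

Only now the energies. A convention comes before them: unless something else is named, an energy here is an electronic energy at B3LYP-D3/TZVP in the gas phase, and a barrier is counted from the reactant as the data set optimised it on its own. The energies are the RGD1 data set's own, at B3LYP-D3/TZVP; the set assigned the saddle point to this reaction with a trained classifier and reports no path followed from it at a DFT level; bond orders and charges are ours, at B3LYP-D3(BJ)/def2-SVP on the data set's geometries. How high is the climb? The calculation gives a barrier of 44.9 kcal/mol in electronic energy at B3LYP-D3/TZVP in the gas phase (above the reactant as the data set optimised it on its own). The blind forecast of 35.0 kcal/mol for the barrier in electronic energy at B3LYP-D3/TZVP in the gas phase (above the reactant as the data set optimised it on its own) came out 9.9 kcal/mol too low. How do the two sides compare? The calculation gives a reaction energy of -5.9 kcal/mol in electronic energy at B3LYP-D3/TZVP in the gas phase (between the molecules of the two sides, each as the data set optimised it on its own). For the way back the calculation gives a reverse barrier of 50.8 kcal/mol in electronic energy at B3LYP-D3/TZVP in the gas phase (above the product as the data set optimised it on its own).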